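How high is the barrier for this step? The answer begins with the drawing. `C=C[C@H]1C[C:5](=[O:4])c2ccccc2S1.[FeH2:3]<-1<-2(<-[C-]#[O+])<-[P:2](CC[NH:1]1CC[P:9]2(c1ccccc1)c1ccccc1)(c1ccccc1)c1ccccc1>>C=C[C@H]1C[C@@H:5]([O-:4])c2ccccc2S1.[FeH+:3]<-1<-2(<-[P:2](c3ccccc3)(c3ccccc3)CC[NH:1]2CC[P:9]1(c1ccccc1)c1ccccc1)<-[C-]#[O+]`. In the drawing an arrow marks a bond for which the ligand gives both electrons. The step is the shift of a hydride from a pincer complex of iron to a carbonyl group, as far as the ion pair. The organic partner is a ketone: C5 bears O4 and sits in a sulfur ring fused to a benzene ring, and a vinyl group hangs on the ring carbon bonded to sulfur. A neural network potential named OrbMol v2 produced the energies and structures. What sits on the metal? The ligands of Fe3 at the start include carbon monoxide and an amine pincer with two diphenylphosphino arms. The pincer reaches Fe3 through P2, N1 and P9, with an ethylene link joining each phosphorus to N1. Fe3 also carries the hydrides H3a and H3b, while N1 carries H1. Which atoms move? By the drawing, C5-H3b forms while Fe3-H3b breaks. The drawing leaves other matters open. Does H3b part from Fe3 entirely? Does H1 stay on N1, and do the products separate? Which spin state applies along the path? All three points were treated as singlets. Take the points in turn, beginning before the step. At the start the two drawn molecules make up one complex. Bond lengths at the start and the end are left out, as too few were checked. Now comes the saddle point, with H3b between C5 and Fe3. At the transition state C5-H3b stands at 1.60 Å, and Fe3-H3b is 1.65 Å at the transition state. O4···H1 is 1.85 Å in the transition state, and N1-H1 reads 1.03 Å at the saddle. O4-C5 measures 1.25 Å at the saddle. The other atoms on the metal complete the picture. Fe3-N1 is 2.07 Å at the saddle, and Fe3-H3a stands at 1.53 Å in the transition structure. At the transition state Fe3-P2 is 2.21 Å, and Fe3-P9 comes to 2.21 Å in the transition structure. After the step, C5 carries O4 and the former H3b, and the drawing gives an alkoxide and an iron cation. At the end H3b still bridges to Fe3, a contact that is not drawn. At the end H1 is still on N1 and holds O4, and the two ions lie together as a pair. OrbMol v2 aims to copy ωB97M-V/def2-TZVPD; a small network taught at this level on similar steps corrected the electronic energies. The energies can now answer the opening question. Counting starts at the starting form, with gas-phase electronic energy. This step has a 10.0 kcal/mol barrier. The start is one located arrangement of the partners, in one conformer, which need not be the lowest. The second minimum sits 5.9 kcal/mol above the first, which leaves 4.1 kcal/mol for the reverse step. Zero-point energy is left out of the electronic energies, and a hydrogen moves in this step. The other steps of the cycle were not calculated.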